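The drawing comes first: `FC(F)[C:8]#[N+:6][S-:2].C[C:9](c1c(F)c(F)c(F)c(F)c1F)=[O:7]>>C[C@:9]1(c2c(F)c(F)c(F)c(F)c2F)[C:8](C(F)F)=[N:6][S:2][O:7]1`. I start at C8. It carries the difluoromethyl group, and its neighbour is N6, which bears the positive charge. S2 stands at the end of that chain and bears the negative charge. Now the other partner. C9 carries a methyl group and a ring with five fluorines, and O7 is double-bonded to C9. I pair the ends. C8-C9 forms. S2-O7 forms. C9-O7 drops to a single bond, and N6-C8 drops from a triple to a double bond. The product is `C[C@@]1(c2c(F)c(F)c(F)c(F)c2F)OSN=C1C(F)F`, and it holds a five-membered ring. The step drawn here, read from left to right, is a 1,3-dipolar cycloaddition of a nitrile sulfide to a carbonyl group. This way round is one of two ways in which these two partners could add; calculation alone does not settle which way such partners take in an experiment.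

My question is plain: how high is the climb to the saddle point? And does that saddle point carry one number or several? I fix my ground now. What follows is electronic energy at ωB97M-V/def2-TZVP on geometries from B3LYP-D3(BJ)/def2-SVP in the gas phase, with each barrier counted from the separated molecules, wherever nothing else is named. I begin with the bare value, a 14.7 kcal/mol barrier at ωB97M-V/def2-TZVP//B3LYP-D3(BJ)/def2-SVP in the gas phase, in electronic energy, above the separated molecules.

I move through the kinds of energy in turn. Zero-point energy comes in and I write down a 15.8 kcal/mol barrier at ωB97M-V/def2-TZVP//B3LYP-D3(BJ)/def2-SVP in the gas phase, in electronic energy with zero-point energy, above the separated molecules. The enthalpy of activation is the difference in enthalpy between the saddle point and the starting molecules. I note a 15.1 kcal/mol barrier at ωB97M-V/def2-TZVP//B3LYP-D3(BJ)/def2-SVP in the gas phase, in enthalpy, above the separated molecules. Free energy comes after that, and I note a 30.6 kcal/mol barrier at ωB97M-V/def2-TZVP//B3LYP-D3(BJ)/def2-SVP in the gas phase, in free energy (harmonic, 1 atm), above the separated molecules. I treat the low modes differently and reach a 31.0 kcal/mol barrier at ωB97M-V/def2-TZVP//B3LYP-D3(BJ)/def2-SVP in the gas phase, in free energy (low modes after Grimme, 1 atm), above the separated molecules. I switch the standard state and take a 28.7 kcal/mol barrier at ωB97M-V/def2-TZVP//B3LYP-D3(BJ)/def2-SVP in the gas phase, in free energy (harmonic, 1 M), above the separated molecules. With both choices made, I hold a 29.1 kcal/mol barrier at ωB97M-V/def2-TZVP//B3LYP-D3(BJ)/def2-SVP in the gas phase, in free energy (low modes after Grimme, 1 M), above the separated molecules.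

Now I keep the geometries and swap the method. Keeping the structures of the saddle point and of the minima on both sides as B3LYP-D3(BJ)/def2-SVP gave them, the barrier in electronic energy above the separated molecules in the gas phase is 10.5 kcal/mol at B3LYP-D3(BJ)/def2-SVP, 11.1 kcal/mol at B3LYP-D3(BJ)/6-31G(d), 15.5 kcal/mol at B3LYP-D3(BJ)/def2-TZVP, 16.9 kcal/mol at ωB97X-D/6-311+G(d,p) and 14.7 kcal/mol at ωB97M-V/def2-TZVP. I set each against the level of the geometry. In electronic energy in the gas phase, the change from B3LYP-D3(BJ)/def2-SVP to B3LYP-D3(BJ)/6-31G(d)//B3LYP-D3(BJ)/def2-SVP moves the barrier, counted from the separated molecules, by 0.6 kcal/mol: the two values count as about the same. Next, in electronic energy in the gas phase, the change from B3LYP-D3(BJ)/def2-SVP to B3LYP-D3(BJ)/def2-TZVP//B3LYP-D3(BJ)/def2-SVP raises the barrier, counted from the separated molecules, by 5.0 kcal/mol. Then, in electronic energy in the gas phase, the change from B3LYP-D3(BJ)/def2-SVP to ωB97X-D/6-311+G(d,p)//B3LYP-D3(BJ)/def2-SVP raises the barrier, counted from the separated molecules, by 6.4 kcal/mol.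

Solvent comes last, with four continuum treatments. I take them one at a time. The barrier, counted from the separated molecules, rises by 3.3 kcal/mol on the way from the gas phase into a conductor-like polarizable continuum model of acetonitrile, at B3LYP-D3(BJ)/def2-SVP, in electronic energy. Next, the barrier, counted from the separated molecules, rises by 4.5 kcal/mol on the way from the gas phase into the SMD (solvation model based on density) continuum model of acetonitrile, at B3LYP-D3(BJ)/def2-SVP, in electronic energy. Then, the barrier, counted from the separated molecules, rises by 1.7 kcal/mol on the way from the gas phase into a conductor-like polarizable continuum model of toluene, at B3LYP-D3(BJ)/def2-SVP, in electronic energy. And the barrier, counted from the separated molecules, rises by 3.3 kcal/mol on the way from the gas phase into the SMD (solvation model based on density) continuum model of toluene, at B3LYP-D3(BJ)/def2-SVP, in electronic energy.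

Where does the step lead? The path shows a reaction energy of -11.2 kcal/mol at B3LYP-D3(BJ)/def2-SVP in the gas phase, in electronic energy, between the minima at the two ends of the path. The step has a reaction energy of -26.2 kcal/mol at ωB97M-V/def2-TZVP//B3LYP-D3(BJ)/def2-SVP in the gas phase, in electronic energy, between the minima at the two ends of the path.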